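On seeing the structures, the forecaster thought at once of the tert-butyl carbamate on the sugar's nitrogen. The step is drawn as `[C@@H]1(CO[C@@H](N(C(NNC(=O)Cn2c3ccccc3nc2)=S)[C:4](=[O:9])[O:2][C:7](C)(C)[CH3:6])[C@@H]([C@H]1OC(=O)C)OC(C)=O)O>>c12c(n(cn2)CC(NNC(N([C:4]([OH:9])=[O:2])[C@H]2[C@@H]([C@H]([C@@H](O)CO2)OC(=O)C)OC(C)=O)=S)=O)cccc1.[C:7](=[CH2:6])(C)C`. As drawn, the step is a loss of isobutene from a tert-butyl carbamate.

In the reactant C4 is the carbonyl carbon of that carbamate, double-bonded to O9 and single-bonded to O2, and O2 is joined to the tertiary carbon C7. C7 bears C6, a methyl carbon with H6 on it, and two further methyl groups. The same nitrogen also carries a thiocarbonyl group and a carbon of the sugar ring. In the products O9-H6 forms, O2-C7 and C6-H6 break, C4-O9 becomes single, C4-O2 becomes a double bond and C7-C6 becomes double.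

The forecaster expected O2-C7 to stretch well ahead of the proton transfer. It pictured the transition state as a tight ion pair, with a fragment like a tert-butyl cation against a unit like a carboxylate. The forecaster expected O2-C7 to be greatly elongated there. It expected C6-H6 to be only moderately stretched, with the proton somewhat nearer carbon.

For the barrier, the forecaster reasoned that the height would depend on how well the carbamate unit carried negative charge and how basic O9 was. It reasoned that the nitrogen lone pair would be shared with the thiourea unit. The forecaster judged that this would make the departing unit a better leaving group and lower the barrier, although O9 would be slightly less basic. It expected only a small entropy change to the transition state. It expected zero-point loss from the stretched carbon-hydrogen bond to reduce the barrier a little more.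

The neural network potential OrbMol v2 produced both geometries and energies. The potential was built to copy ωB97M-V/def2-TZVPD. Each electronic energy includes a correction from a small network taught on like steps at the potential's target DFT level. Values are gas-phase free energy (low modes after Grimme, 1 atm and 298 K), measured from the path's first minimum. How high is this step? The calculation gives a 33.0 kcal/mol barrier. The blind forecast of 33.0 kcal/mol for the barrier proved right to the printed digit. The step as drawn carries a 10.9 kcal/mol reaction energy, between the two end minima, where the products remain together as one complex. A single initial conformer stands behind the barrier.

Now the geometry. GFN2-xTB gave the bond orders, of Wiberg's kind. For the bond that forms on O9, the saddle point has O9-H6 with a bond order of 0.26 in the transition state and O9-H6 measuring 1.43 Å in the transition state, and the product has O9-H6 measuring 0.98 Å at the path's end. Around C4 and C7, the transition state shows C4-O9 with a bond order of 1.34 at the transition state, C4-O2 with a bond order of 1.53 and C7-C6 with a bond order of 1.40.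

The tertiary carbon C7 comes next. The reactant has O2-C7 of length 1.47 Å at the reactant end. The transition state has O2-C7 with a bond order of 0.11 in the transition state and O2-C7 measuring 2.33 Å at the saddle. The guess of 2.40 Å for O2-C7 came out 0.07 Å too long.

The remaining breaking bond lies on C6. The reactant has C6-H6 at 1.09 Å at the reactant end of the path. The optimised transition state shows C6-H6 with a bond order of 0.53 at the transition state and C6-H6 measuring 1.25 Å at the saddle point. The forecast of 1.29 Å for C6-H6 ended up 0.04 Å too long. A hydrogen bond that is not drawn joins a hydrogen on nitrogen to O9 at the start and at the saddle point. The thermal terms stem from the potential without the correction.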